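Which bonds must break and which must be made in `CCC[C:1]1=[CH:9][CH2:7][C:6](=[O:3])[CH2:2]1>>CCC[C:1]([CH:9]=[CH2:7])=[CH2:2].[C-:6]#[O+:3]`, and what stands on each side? The step drawn here, read from left to right, is a cheletropic loss of carbon monoxide from a cyclic ketone to a diene. C7-C6 and C2-C6 break, and no bond forms between atoms that are apart in the reactant. The reactant is a ketone with a five-membered ring. In it, C6 bears O3 and is joined to the methylene carbons C7 and C2, while C1, which carries the propyl chain, is double-bonded to C9, which bears one hydrogen. Two molecules stand on the product side. Carbon monoxide consists of C6 and O3 alone: C6-O3, a double bond in the ketone, is a triple bond there, with a negative formal charge on C6 and a positive one on O3. The diene is the open chain C7, C9, C1, C2, with C7 and C2 as its methylene ends: C7-C9 rises to a double bond, C1-C2 rises to a double bond, and C9-C1 drops to a single bond. All energies are electronic energies in the gas phase; each reaction energy is taken between the separate, relaxed molecules of the two sides; the geometries come from B3LYP-D3(BJ)/def2-SVP and stay the same at both levels. This step's reaction energy reads 30.3 kcal/mol at B3LYP-D3(BJ)/def2-SVP and 24.1 kcal/mol at B3LYP-D3(BJ)/def2-TZVP: a shift of -6.2 kcal/mol. Over 454 counted steps of this class, the shift has a median of -6.3 kcal/mol, eight of ten from -6.9 kcal/mol to -5.6 kcal/mol; among those counted, this step lies inside that span. For a further step in this class, the estimate of the reaction energy at B3LYP-D3(BJ)/def2-TZVP is the value at B3LYP-D3(BJ)/def2-SVP less 6.3 kcal/mol, usually to within 0.7 kcal/mol, as far as that span reaches from the median; the margin tells how well the one level can stand in for the other in this class, not how accurate either is. On this step: 30.3 kcal/mol less 6.3 kcal/mol gives 24.0 kcal/mol, where B3LYP-D3(BJ)/def2-TZVP gives 24.1 kcal/mol; the difference, 0.1 kcal/mol, is inside the margin.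

How often such an estimate holds was counted on some computed cases of the class; for further cases it may hold less often.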